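The forecaster's opening thought on seeing `C/[N:3]=[CH:9]/[O:6][C:5](=O)c1ccc(Br)cc1>>C[N:3]([CH:9]=[O:6])[C:5](=O)c1ccc(Br)cc1` went to the carbonyl carbon C5. The step drawn here, read from left to right, is a Mumm rearrangement.

What do the drawn structures say? On the left, N3 carries a methyl group and is doubly bonded to C9. C9 carries O6, and O6 is bonded to C5, which bears a carbonyl oxygen and the bromophenyl ring. On the right, N3 is bonded to the methyl group, to C9 and to C5, and C9 is doubly bonded to O6. So N3-C5 forms and O6-C5 breaks, while C9-O6 rises to a double bond and C9-N3 drops to a single bond.

How should that happen? The forecaster reasoned that the lone pair on N3 would attack C5. It expected O6-C5 to stretch and cleave during that attack, in one concerted event. The forecaster pictured a nearly tetrahedral C5 at the transition state, with both changing bonds long.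

How high should the barrier be? The forecaster judged that this geometry would force poor orbital overlap. It thought the nitrogen lone pair would be no strong nucleophile here. The bromophenyl group should ease attack at C5 slightly, and the stability gained in the product should lower the barrier somewhat. The forecaster reasoned from these four points to a figure for the barrier.

What should the transition state look like? The forecaster judged that O6-C5 would be a little the longer of the two changing bonds. It concluded that the transition state would be central.

Now to the calculation, and to the height of the climb. Unless something else is named, an energy here is an electronic energy at B3LYP-D3(BJ)/def2-TZVP on geometries from B3LYP-D3(BJ)/def2-SVP in the gas phase, and a barrier is counted from the reactant at its lowest located minimum. The climb comes out as a barrier of 22.1 kcal/mol in electronic energy above the reactant at its lowest located minimum at B3LYP-D3(BJ)/def2-TZVP//B3LYP-D3(BJ)/def2-SVP in the gas phase. The blind forecast of 28.0 kcal/mol for the barrier in electronic energy above the reactant at its lowest located minimum at B3LYP-D3(BJ)/def2-TZVP//B3LYP-D3(BJ)/def2-SVP in the gas phase lies 5.9 kcal/mol over the calculated value.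

And the step as a whole? Its energy balance is a reaction energy of -16.8 kcal/mol in electronic energy between the separate, relaxed molecules of the two sides at B3LYP-D3(BJ)/def2-TZVP//B3LYP-D3(BJ)/def2-SVP in the gas phase.

How long is the forming bond at the saddle point? The new bond stands as N3-C5 measuring 1.42 Å at the product end of the path. The optimised structure has N3-C5 measuring 1.91 Å at the transition state. The forecast of 1.82 Å for N3-C5 is 0.09 Å shorter than the calculated value and counts as a hit.

And the bond that breaks? Its starting point is O6-C5 measuring 1.41 Å at the reactant end of the path. The computed geometry of the saddle point then shows O6-C5 measuring 1.81 Å at the transition state. The forecast of 1.90 Å for O6-C5 is 0.09 Å longer than the calculated value and counts as a hit. But the guess that O6-C5 would be the longer of the two changing bonds does not hold: N3-C5 is the longer at the transition state.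

What do the reacting atoms carry along the way? By bond order is meant the Wiberg bond order in the IAO basis, by charge the IAO charge, at B3LYP-D3(BJ)/def2-SVP. For the oxygen, the calculation sets O6 with a charge of -0.34 e at the reactant end of the path beside O6 with a charge of -0.43 e at the transition state. The carbonyl carbon has C5 with a charge of 0.53 e at the reactant end of the path and C5 with a charge of 0.48 e at the transition state. The nitrogen appears as N3 with a charge of -0.32 e at the reactant end of the path and N3 with a charge of -0.27 e at the transition state.

What of the two bonds around C9? The optimised saddle point carries a bond order of 1.33 for C9-O6 and a bond order of 1.60 for C9-N3.

How far have the two bonds at C5 come? The same structure has a bond order of 0.42 for N3-C5 and a bond order of 0.45 for O6-C5. N3-C5 stands at 39% of its change in bond order, and O6-C5 stands at 51% of its change in bond order. The two forming and breaking bonds have made 45% of their change in bond order on average. The blind forecast that the transition state would be central holds: this is a central transition state.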